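How high is the climb when this fluorinated ring takes up the alkyne, and which new bond forms first?

That is a good question, and we can take it slowly, starting from the drawing: `O=c1o[cH:4][cH:7][cH:1][c:8]1F.c1csc([C:2]#[CH:9])c1>>O=C1O[C@H:4]2[CH:7]=[CH:1][C@:8]1(F)[C:2](c1cccs1)=[CH:9]2`. The ring of the first partner has six atoms. C8 carries the fluorine and stands next to the carbonyl carbon. C4 carries a hydrogen and stands next to the ring oxygen. C1 and C7 lie between C8 and C4. In the alkyne, C2 carries the thiophene ring and C9 carries a hydrogen. Two bonds form, C8-C2 and C4-C9. In the product C1-C7 is drawn as a double bond, and so is C2-C9.

As drawn, from left to right, this step is a Diels-Alder reaction of a 2-pyrone with an alkyne.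

Before any numbers, let us follow what a forecaster reasoned from these structures alone. The forecaster reasoned that C4 would accept electrons most readily and that C9 would offer them most readily. It argued that the fluorine on C8 and the thiophene ring on C2 should hold that end back. The forecaster concluded that C4-C9 would change before C8-C2. It expected a path in one stage through one saddle, with no charged intermediate on the way. The forecaster reasoned that an alkyne would be a poorer partner than an alkene and that the ring would have to give up some stabilisation. The forecaster pictured the transition state about midway along the path.

Now we can turn to the calculation. What follows is electronic energy at B3LYP-D3(BJ)/def2-SVP in the gas phase wherever nothing else is named, with each barrier counted from the complex of the two partners. The charges are IAO charges and the bond orders are of Wiberg's kind, in the IAO basis.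

Keep your eye on C4 and C9, and on C8 and C2, as we go up the climb. 25% into the stretch of the path in which the bonds change, the electronic energy at B3LYP-D3(BJ)/def2-SVP in the gas phase stands at 21.8 kcal/mol above the complex of the two partners; C8-C2 is 2.71 Å long (bond order 0.12), C4-C9 is 2.02 Å long (0.41).

Where does the transition state lie? The transition state lies at 28% of the stretch of the path in which the bonds change. The blind forecast that the transition state would be central does not hold: judged by how far the bond changes have come at the transition state, 32% on average (under 40% early, over 60% late), the transition state is early; the per cent of the stretch says where it lies on the way, which is another measure.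

How high is the climb? One answer from the calculation is a barrier in electronic energy above the complex of the two partners at ωB97M-V/def2-TZVP//B3LYP-D3(BJ)/def2-SVP in the gas phase that comes to 27.3 kcal/mol. Beside it stands a barrier in electronic energy above the complex of the two partners at B3LYP-D3(BJ)/def2-SVP in the gas phase that comes to 22.1 kcal/mol. The blind forecast of 27.0 kcal/mol for the barrier in electronic energy above the complex of the two partners at B3LYP-D3(BJ)/def2-SVP in the gas phase was 4.9 kcal/mol too high.

Do the two new bonds change together or one after the other? The blind forecast that C4-C9 would change before C8-C2 along the path holds: along the path C8-C2 lags behind C4-C9. C4-C9 is half changed at 29% of the stretch of the path in which the bonds change, and C8-C2 is half changed at 65% of that stretch.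

As for the shape of the whole path, the blind forecast that the path would run in one stage holds: the path has a single stage.

The atoms to watch next are C8 and C2. 74% into the stretch of the path in which the bonds change, the electronic energy at B3LYP-D3(BJ)/def2-SVP in the gas phase stands at 2.7 kcal/mol above the complex of the two partners; C8-C2 is 2.02 Å long (bond order 0.60), C4-C9 is 1.55 Å long (0.94). At 74% of that stretch the path is not yet at its end: the energy there lies 31.7 kcal/mol above the minimum at the product end of the path. The whole path comes to a reaction energy of -29.0 kcal/mol in electronic energy between the minima at the two ends of the path at B3LYP-D3(BJ)/def2-SVP in the gas phase.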